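`CCC/[CH:5]=[CH:4]\[O:7][CH2:6][CH:9]=[CH2:8]`

The six atoms C5, C4, O7, C6, C9 and C8 make up the ring in which the bonds change, and at the transition state this ring has the shape of a boat. In the reactant, `CCC/[CH:5]=[CH:4]\[O:7][CH2:6][CH:9]=[CH2:8]`, these atoms still form an open chain with C5 and C8 at its two ends. The molecule is an open-chain ether in which O7 joins two unsaturated carbon chains. On one side of O7 stands C4, which carries one hydrogen and is doubly bonded to C5. C5 carries one hydrogen and a propyl group, and the propyl group and O7 stand on the same side of this double bond. On the other side of O7 stands C6, a methylene carbon attached to C9. C9 carries one hydrogen and is doubly bonded to C8, a terminal methylene carbon. The propyl group is the one substituent on the six reacting atoms; all their other positions hold hydrogen. In a single step, C5-C8 forms and O7-C6 breaks. In the same step, C4-O7 rises to a double bond, C5-C4 drops to a single bond, C6-C9 rises to a double bond and C9-C8 drops to a single bond. The product, `CCC[C@@H:5]([CH2:8][CH:9]=[CH2:6])[CH:4]=[O:7]`, is an aldehyde: C4 is the carbonyl carbon, with O7 as its oxygen and one hydrogen. C4 is attached to C5, which now bears four different groups: hydrogen, the propyl group, the aldehyde carbon C4 and the methylene carbon C8. The propyl group thus remains on C5, next to the carbonyl carbon. From C8 the chain runs on to C9, and C6 is now its terminal methylene carbon.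

A card of this reaction's class is counted over 53 reactions that we have computed ourselves, each with a path that joins its two ends; each is, as drawn, a Claisen-type [3,3]-sigmatropic rearrangement of an allyl vinyl or allyl aryl ether, sulfide or amine; all of them are computed here along the path that passes through a boat-shaped saddle point, start from a 1-substituted allyl vinyl ether, and vary in the (Z) group on the end carbon of the vinyl part. A barrier counts from the minimum at the reactant end of the path; all energies are electronic, at ωB97M-V/def2-TZVP//B3LYP-D3(BJ)/def2-SVP in the gas phase. On the card the middle eight tenths of the barriers run from 32.0 kcal/mol to 36.2 kcal/mol, around a median of 32.7 kcal/mol. As an estimate for a member left out, the median of the others has a mean absolute error of 1.3 kcal/mol; for 81% of the members it lies within two kcal/mol. For this reaction the estimate, the median of the other members, is 32.7 kcal/mol. Calculated, the barrier is 36.3 kcal/mol. That lies at the upper edge of the span of the card's middle eight tenths. At 3.6 kcal/mol too low, the estimate's miss is larger than the card's mean error of 1.3 kcal/mol. At the saddle point, C5-C8 measures 2.45 Å to 2.57 Å in eight of ten of the card's reactions, 2.51 Å by the card's estimate and 2.49 Å in the calculation; O7-C6 measures 2.02 Å to 2.11 Å in eight of ten of the card's reactions, 2.08 Å by the card's estimate and 2.02 Å in the calculation. By how far its bonds have changed, this is a central transition state.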